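Look at the groups in `C[C:8]1=[CH:5][C:9](=O)[C@@H:6]1c1ccncc1>>C/[C:8]([CH:5]=[C:9]=O)=[CH:6]\c1ccncc1` before anything else. On the left, C8 carries a methyl group, C5 a single hydrogen and C9 a carbonyl oxygen, while C6 holds a hydrogen and a pyridine ring, attached through the carbon opposite the ring nitrogen. The step drawn here, read from left to right, is an electrocyclic ring opening of a cyclobutenone to a vinylketene.

What is the molecule on the left, then? It is a ring of four carbons, C8, C5, C9 and C6, with a double bond between C8 and C5, and C6 is its one stereocentre. And the molecule on the right? It is an open chain with the pyridine ring at one end and the ketene oxygen at the other.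

Which bond is gone? C9-C6 breaks. Does a new bond join two atoms that were apart? No, the new double bonds arise between atoms already joined: C9-C5 rises to a double bond, and C8-C6 rises to a double bond. Meanwhile, C5-C8 drops to a single bond. Look at the two carbons of the broken bond on the right. You see C9 with two double bonds, one to C5 and one to its oxygen, and you see C6 as an alkene carbon, with its stereocentre gone.

The energies are electronic, in the gas phase; reaction energies are differences between the minima at the two ends of the path; the geometries come from B3LYP-D3(BJ)/def2-SVP and stay the same at both levels. This step's reaction energy reads -1.8 kcal/mol at M06-2X/def2-TZVP and 1.2 kcal/mol at ωB97M-V/def2-TZVP; the shift is +3.0 kcal/mol; the two levels give the reaction energy opposite signs. Within the class, over 127 counted steps, shifts run from +2.1 kcal/mol to +3.4 kcal/mol in eight cases of ten, with a median of +2.6 kcal/mol; this step is among those counted and lies inside that span. As to a further step of the class, add 2.6 kcal/mol to the value at M06-2X/def2-TZVP, and the result estimates that step's reaction energy at ωB97M-V/def2-TZVP; 0.8 kcal/mol is the margin, as far as that span reaches from the median; that margin is on the change of level alone. Applied to this step, the rule turns -1.8 kcal/mol into 0.8 kcal/mol (plus 2.6 kcal/mol), against 1.2 kcal/mol at ωB97M-V/def2-TZVP; the two values lie 0.4 kcal/mol apart, inside the margin; without the median shift the two values lie 3.0 kcal/mol apart.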